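The forecaster thought first of a methylamino group that would move from the saturated carbon to the aldehyde carbon within a small ring of shifting bonds. That much can be read from the drawing. The reactant is `C=[C:6]([CH:9]=O)[C@@H:8](N)[NH:1]C`, and it falls apart into `C=[C:6]=[CH:8]N` and `C[NH:1][CH:9]=O`. N1-C9 forms, C6-C9 breaks and C8-N1 breaks, and the reacting atoms N1, C8, C6 and C9 make up a ring of four.

What would help such a shift along? The forecaster reasoned that the primary amino group on C8 would support the carbon that N1 leaves. It thought that N1 would attack the aldehyde carbon readily, and that a tetrahedral arrangement at C9 should be easy to reach.

What would stand against it? The forecaster argued that a ring of four atoms could not give good overlap for the breaking of two single bonds at once. It reasoned that a lone molecule would offer nothing to steady any separation of charge, so the barrier was expected to stay high.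

Where on the path would the saddle point lie? The forecaster pictured the new bond from N1 to C9 as partly made, while the old bond from C8 to N1 should already be stretched and should be the longer of the two. It mistakenly thought that the amide being formed would pull the saddle point toward the products, and that the costly cleavage of C6-C9 would pull it back; by Hammond's postulate, a more stable product makes the saddle point earlier and a costly cleavage makes it later. The forecaster concluded that the transition state would be central.

Now the geometry of the calculation. At the start it gives a C8-N1 distance of 1.47 Å at the reactant end of the path and a C6-C9 distance of 1.49 Å. The saddle point shows 1.57 Å for N1-C9 and 1.59 Å for C6-C9 and 2.22 Å for C8-N1 at the transition state, and it carries a single imaginary frequency of 266i cm-1. As for the motion in that mode, C8-N1 makes up 87% of the stretching of the three forming and breaking bonds in the imaginary mode.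

How far has each bond changed there? A word on the measure comes in here: bond orders are Wiberg bond orders in the IAO basis and charges are IAO charges, at B3LYP-D3(BJ)/def2-SVP. The calculation gives an N1-C9 bond order of 0.79 at the transition state and a C8-N1 bond order of 0.29. For the two breaking bonds, the bond order of C6-C9 at the transition state, 0.80, is larger than that of C8-N1, 0.29. In terms of progress, N1-C9 stands at 63% of its change in bond order at the transition state, C8-N1 stands at 71% of its change in bond order and C6-C9 stands at 22% of its change in bond order. Over the whole ring, the three forming and breaking bonds have made 52% of their change in bond order on average.

In what sequence do the bonds go? The path has a single stage. Within it, along the path N1-C9 and C8-N1 change together, and along the path C8-N1 changes before C6-C9.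

How high is the climb? The convention for the energies is this: unless something else is named, an energy here is an electronic energy at ωB97M-V/def2-TZVP on geometries from B3LYP-D3(BJ)/def2-SVP in the gas phase, and a barrier is counted from the minimum at the reactant end of the path. The calculation gives a barrier of 50.1 kcal/mol in electronic energy above the minimum at the reactant end of the path at ωB97M-V/def2-TZVP//B3LYP-D3(BJ)/def2-SVP in the gas phase. The change from end to end comes out as a reaction energy of 13.4 kcal/mol in electronic energy between the minima at the two ends of the path at ωB97M-V/def2-TZVP//B3LYP-D3(BJ)/def2-SVP in the gas phase.

There remain the verdicts, item by item. On the height of the climb: the blind forecast of 46.0 kcal/mol for the barrier in electronic energy above the minimum at the reactant end of the path at ωB97M-V/def2-TZVP//B3LYP-D3(BJ)/def2-SVP in the gas phase came out 4.1 kcal/mol too low. On the forming bond: the blind forecast of 1.85 Å for N1-C9 at the transition state came out 0.28 Å too long. On the bond from C8 to the departing nitrogen: the forecast of 2.05 Å for C8-N1 came out 0.17 Å too short. On the place of the saddle point along the path: the blind forecast that the transition state would be central holds: the transition state is central.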